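`C=[C:9]([C:7](N)=[C:6](N)[NH2:1])[CH3:4]`

I start with the ring of six reacting atoms at the saddle point: H1, N1, C6, C7, C9, C4. I walk round it. H1 sits on N1. N1 is bonded to C6, C6 to C7, C7 to C9, and C9 carries the methyl carbon C4. The gap between C4 and H1 is what the ring has to bridge.

The starting molecule is `C=[C:9]([C:7](N)=[C:6](N)[NH2:1])[CH3:4]`. I read off what must happen. N1-H1 breaks. C4-H1 forms. C4-C9 breaks. That sets methane free, `[CH4:4]`. What remains is `[H]/[N:1]=[C:6](\N)[C:7](N)=[C:9]=C`.

Now the bonds in between, as drawn. C6-N1 rises to a double bond. C7-C6 drops to a single bond. C7-C9 rises to a double bond. C9 already holds a double bond to the terminal methylene carbon, so it ends with two double bonds. I commit to that: a hydrogen passes from nitrogen to the methyl carbon, and the methyl group leaves with it, all in the same step.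

What is open? How high is the saddle point above the reactant minimum? What does the step cost between its two end minima? And by how much does each number differ when another level is applied to the same optimised structures?

I need a convention for the energies: the level is B3LYP-D3(BJ)/def2-SVP in the gas phase and the energies are given in electronic energy, unless something else is named; a barrier is counted from the minimum at the reactant end of the path.

I take the geometry's own level as my reference. Here I find a barrier of 73.0 kcal/mol in electronic energy above the minimum at the reactant end of the path at B3LYP-D3(BJ)/def2-SVP in the gas phase. For the step as a whole the same calculation yields a reaction energy of 26.1 kcal/mol in electronic energy between the minima at the two ends of the path at B3LYP-D3(BJ)/def2-SVP in the gas phase.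

Next, the single points with the dispersion term left off. They give a barrier of 72.7 kcal/mol in electronic energy above the minimum at the reactant end of the path at B3LYP/def2-SVP//B3LYP-D3(BJ)/def2-SVP in the gas phase. The ends of the path are separated by a reaction energy of 23.3 kcal/mol in electronic energy between the minima at the two ends of the path at B3LYP/def2-SVP//B3LYP-D3(BJ)/def2-SVP in the gas phase. As for the shift, in electronic energy in the gas phase, the change from B3LYP-D3(BJ)/def2-SVP to B3LYP/def2-SVP//B3LYP-D3(BJ)/def2-SVP moves the barrier, counted from the minimum at the reactant end of the path, by 0.3 kcal/mol, which counts as about the same.

Then the remaining level. The saddle point now stands at a barrier of 77.6 kcal/mol in electronic energy above the minimum at the reactant end of the path at M06-2X/def2-TZVP//B3LYP-D3(BJ)/def2-SVP in the gas phase. Between the end minima I get a reaction energy of 26.3 kcal/mol in electronic energy between the minima at the two ends of the path at M06-2X/def2-TZVP//B3LYP-D3(BJ)/def2-SVP in the gas phase. Against my reference, in electronic energy in the gas phase, the change from B3LYP-D3(BJ)/def2-SVP to M06-2X/def2-TZVP//B3LYP-D3(BJ)/def2-SVP raises the barrier, counted from the minimum at the reactant end of the path, by 4.6 kcal/mol.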